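`Fc1ccccc1[C:4]#[N+:1][S-:5].CO[C:3]#[CH:7]>>CO[c:3]1[s:5][n:1][c:4](-c2ccccc2F)[cH:7]1`

`Fc1ccccc1[C:4]#[N+:1][S-:5].FC(F)[C:3]#[CH:7]>>Fc1ccccc1-[c:4]1[n:1][s:5][c:3](C(F)F)[cH:7]1`

Each of the two reactions drawn here, read from left to right, is a 1,3-dipolar cycloaddition of a nitrile sulfide to an alkyne.

The methoxy member and the difluoromethyl member start from the same nitrile sulfide: an ortho-fluorophenyl ring on C4, then the chain C4, N1, S5, drawn with a triple bond from C4 to N1, a plus charge on N1 and a minus charge on S5. The partner in each is a terminal alkyne with a triple bond between C3 and C7; C7 carries the hydrogen and C3 carries the substituent.

The bond changes are also shared. C4-C7 forms and S5-C3 forms, and no bond is drawn as breaking. C4-N1 and C7-C3, each drawn triple in the reactants, are ring bonds in the products, and the formal charges on N1 and S5 are gone. Each product holds a five-membered ring, an isothiazole. Going round it, the atoms are S5, N1, C4, C7 and C3.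

The one group that is changed stands on C3, an atom that gains a bond. In the methoxy member, oxygen is attached directly to C3 and carries a methyl group. In the difluoromethyl member, C3 carries a carbon bearing two fluorines and a hydrogen. The products keep these groups on C3, the ortho-fluorophenyl ring on C4 and the hydrogen on C7.

The numbers compared are barriers at B3LYP-D3(BJ)/def2-SVP in the gas phase; a barrier means, for both members, the height above the separated molecules; a gap is called only where it is larger than 1.0 kcal/mol; the geometries come from B3LYP-D3(BJ)/def2-SVP for both kinds of energy, the harmonic frequencies from the same level; to get the zero-point-corrected energy, the harmonic vibrations' zero-point energy is added to the electronic energy.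

In electronic energy one finds a barrier of 8.1 kcal/mol for the methoxy member and of 4.9 kcal/mol for the difluoromethyl member; between the two lies a gap of 3.2 kcal/mol, the difluoromethyl member being the lower.

The methoxy member comes to a barrier of 8.4 kcal/mol in the zero-point-corrected energy, the difluoromethyl member to one of 5.3 kcal/mol; the difluoromethyl member's is the lower by 3.1 kcal/mol.

Between electronic energy and the zero-point-corrected energy the two barriers move by +0.3 kcal/mol (the methoxy member) and +0.4 kcal/mol (the difluoromethyl member); the difluoromethyl member's barrier less the methoxy member's makes a gap of -3.2 kcal/mol before the change and of -3.1 kcal/mol after, a move of 0.1 kcal/mol.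

For the 312 pairs counted in this class, which 247 reactions make up, the same change of the kind of energy moves a barrier by 0.4 kcal/mol in the median and a pair's gap by 0.1 kcal/mol, sizes without sign; eight of ten gaps move by 0.3 kcal/mol or less; of the 99 pairs whose gap is called in electronic energy, the order in the zero-point-corrected energy is the same in 96, the reverse in none and too close to call in 3; this pair is among those counted.

Should a further pair of this class come up, take the gap in electronic energy as the estimate of the gap in the zero-point-corrected energy, usually to within 0.3 kcal/mol; the barriers themselves move at least twice as far: 0.4 kcal/mol in the median against 0.1 kcal/mol; none of these numbers says how accurate the harmonic treatment is.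

Worked on this pair: a move of 0.1 kcal/mol, within the allowance of 0.3 kcal/mol; the difluoromethyl member has the lower barrier in electronic energy and in the zero-point-corrected energy alike: the order holds.

How often such an estimate holds was counted on some computed cases of the class; for further cases it may hold less often.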